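Both paths start from the same pair of molecules, `C/[N+:9]([O-:4])=[CH:1]/C1CC1` and `COC[C:3]#[CH:5]`, and both close a five-membered ring. The labels need reading with care. In the molecule with the cyclopropyl ring, C1 carries that ring and a hydrogen and is double-bonded to N9; N9 carries a methyl group and a formal positive charge, and O4 on N9 has a formal negative charge. In the other molecule, C3 and C5 are joined by a triple bond; C3 bears the methoxymethyl group and C5 a hydrogen. C1 and O4 are the atoms that take up new bonds, and C3 and C5 are their possible partners. Two pairings exist, and they are the fork.

The substituted carbon at oxygen path is drawn `C/[N+:9]([O-:4])=[CH:1]/C1CC1.COC[C:3]#[CH:5]>>COC[C:3]1=[CH:5][C@H:1](C2CC2)[N:9](C)[O:4]1`. Here C1-C5 forms and O4-C3 forms. The substituted carbon at carbon path is drawn `C/[N+:9]([O-:4])=[CH:1]/C1CC1.COC[C:3]#[CH:5]>>COC[C:3]1=[CH:5][O:4][N:9](C)[C@@H:1]1C1CC1`. Here C1-C3 forms and O4-C5 forms. On each path C1-N9 drops to a single bond, C3-C5 drops to a double bond, and the reacting atoms form a ring of five atoms at the transition state.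

A sceptic wants three things settled, and the drawings settle none of them. How far have the new bonds come at each transition state? Do the two new bonds of a path keep pace with each other? And how high is each barrier?

Progress needs a yardstick, and it has to be named before any share is quoted. By bond order is meant the Wiberg bond order in the IAO basis, at B3LYP-D3(BJ)/def2-SVP. Take the substituted carbon at oxygen path. C1-C5 stands at 35% of its change in bond order at the transition state of the substituted carbon at oxygen path, and O4-C3 stands at 28% of its change in bond order. What do those shares come to as one figure? The two forming bonds have made 31% of their change in bond order on average. The same questions go to the substituted carbon at carbon path. C1-C3 stands at 32% of its change in bond order at the transition state of the substituted carbon at carbon path, and O4-C5 stands at 31% of its change in bond order. And as one figure? The two forming bonds have made 31% of their change in bond order on average.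

These are shares of bond order, and a share is silent on energy. The heights have to be asked for separately, and a convention comes with them. Energies are given in electronic energy at ωB97M-V/def2-TZVP//B3LYP-D3(BJ)/def2-SVP in the gas phase and a barrier is counted from the separated molecules, unless something else is named. How high is each barrier, then? From the substituted carbon at oxygen path to the substituted carbon at carbon path the barrier in electronic energy above the separated molecules at ωB97M-V/def2-TZVP//B3LYP-D3(BJ)/def2-SVP in the gas phase goes up by 1.7 kcal/mol, from 11.3 kcal/mol to 13.0 kcal/mol. What verdict does the calculation reach on these two paths? The substituted carbon at oxygen path is favoured over the substituted carbon at carbon path, of the paths computed.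

A gap alone names no source, so the two saddle points need setting side by side. Can the extent of bond making tell them apart? The mean share of their change in bond order that the two forming bonds have made at the transition state of the substituted carbon at oxygen path, 31%, and that at the transition state of the substituted carbon at carbon path, 31%, are about the same. Where on the path do they stand? The transition state is early in both paths. Is the balance between the two new bonds any different? The synchronicity at the transition state of the substituted carbon at oxygen path, 0.88, is smaller than that at the transition state of the substituted carbon at carbon path, 0.99. One path allows a direct statement on its two new bonds. At the transition state of the substituted carbon at carbon path, C1-C3 and O4-C5 are about equally far along.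

What about the products, set against the starting pair? The reaction energy in electronic energy between the separate, relaxed molecules of the two sides at ωB97M-V/def2-TZVP//B3LYP-D3(BJ)/def2-SVP in the gas phase on the substituted carbon at oxygen path, -50.6 kcal/mol, is lower than that on the substituted carbon at carbon path, -49.1 kcal/mol. One check remains for a doubter: what do the barriers come to at the level of the geometries? The barrier in electronic energy above the separated molecules at B3LYP-D3(BJ)/def2-SVP in the gas phase on the substituted carbon at oxygen path, 6.7 kcal/mol, is lower than that on the substituted carbon at carbon path, 8.3 kcal/mol.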